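I start with the groups on the reacting atoms in `CC(C)[C:8](/[CH:3]=[CH:2]/COC[CH:6]=[CH2:5])=[CH2:9]>>CC(C)[C:8]1=[CH:3][C@@H:2]2COC[C@H:6]2[CH2:5][CH2:9]1`. C8 carries an isopropyl group and the terminal methylene carbon C9. C3 and C2 each carry one hydrogen. C2 also carries a chain of a methylene, an ether oxygen and a methylene, and that chain ends at C6. C6 is double-bonded to the terminal carbon C5. So three atoms link C2 and C6.

Now I read off the changes. C2-C6 forms. C9-C5 forms. C3-C8 rises to a double bond. C2-C3 drops to a single bond. C8-C9 drops to a single bond. C6-C5 drops to a single bond. The product holds a five-membered ring with the ether oxygen, and a six-membered ring is fused to it.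

As drawn, from left to right, this step is an intramolecular Diels-Alder reaction.

From these structures one would expect no strong electronic push. The forecaster reasoned that an unactivated terminal alkene would offer little help. It expected the isopropyl group to raise the reactivity of the diene only mildly. The short tether should cost something to bring the diene into its reactive arrangement. The forecaster thought that the approach of the two ends would be twisted. Counting from the lowest conformer of the reactant should add a further cost. For the energy of the whole step, the forecaster reasoned that two sigma bonds replacing two pi bonds would release a great deal. It expected the fused rings and the lost conjugation of the diene to take some of that back. It concluded that the step would be downhill.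

I need a convention before I quote any energy. Unless something else is named, barriers are counted from the reactant at its lowest located minimum and given in electronic energy, in the gas phase, at ωB97M-V/def2-TZVP//B3LYP-D3(BJ)/def2-SVP.

I begin with the bare saddle point. The calculation finds a barrier of 26.5 kcal/mol in electronic energy above the reactant at its lowest located minimum at ωB97M-V/def2-TZVP//B3LYP-D3(BJ)/def2-SVP in the gas phase.

The blind forecast of 30.0 kcal/mol for the barrier in electronic energy above the reactant at its lowest located minimum at ωB97M-V/def2-TZVP//B3LYP-D3(BJ)/def2-SVP in the gas phase came out 3.5 kcal/mol too high.

I go on, one kind of energy at a time. Zero-point energy is the vibrational energy a molecule keeps even in its lowest vibrational level. With that term included, I reach a barrier of 26.8 kcal/mol in electronic energy with zero-point energy above the reactant at its lowest located minimum at ωB97M-V/def2-TZVP//B3LYP-D3(BJ)/def2-SVP in the gas phase. Enthalpy is my next stop, and there I find a barrier of 25.7 kcal/mol in enthalpy above the reactant at its lowest located minimum at ωB97M-V/def2-TZVP//B3LYP-D3(BJ)/def2-SVP in the gas phase. Then I turn to free energy, where I have a barrier of 29.1 kcal/mol in free energy (harmonic, 1 atm) above the reactant at its lowest located minimum at ωB97M-V/def2-TZVP//B3LYP-D3(BJ)/def2-SVP in the gas phase. Now I treat the low modes, and I land on a barrier of 28.4 kcal/mol in free energy (low modes after Grimme, 1 atm) above the reactant at its lowest located minimum at ωB97M-V/def2-TZVP//B3LYP-D3(BJ)/def2-SVP in the gas phase. The standard state is the last thing I vary. For the harmonic treatment I get a barrier of 29.1 kcal/mol in free energy (harmonic, 1 M) above the reactant at its lowest located minimum at ωB97M-V/def2-TZVP//B3LYP-D3(BJ)/def2-SVP in the gas phase. For the Grimme treatment I get a barrier of 28.4 kcal/mol in free energy (low modes after Grimme, 1 M) above the reactant at its lowest located minimum at ωB97M-V/def2-TZVP//B3LYP-D3(BJ)/def2-SVP in the gas phase.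

That leaves the place where the step leads. I note a reaction energy that comes to -38.1 kcal/mol in electronic energy between the minima at the two ends of the path at B3LYP-D3(BJ)/def2-SVP in the gas phase. The path has a reaction energy that comes to -40.3 kcal/mol in electronic energy between the minima at the two ends of the path at ωB97M-V/def2-TZVP//B3LYP-D3(BJ)/def2-SVP in the gas phase. I also write down a reaction energy that comes to -37.7 kcal/mol in electronic energy between the reactant and the product, each at its lowest located minimum at ωB97M-V/def2-TZVP//B3LYP-D3(BJ)/def2-SVP in the gas phase.

The blind forecast of -36.0 kcal/mol for the reaction energy in electronic energy between the reactant and the product, each at its lowest located minimum at ωB97M-V/def2-TZVP//B3LYP-D3(BJ)/def2-SVP in the gas phase came out 1.7 kcal/mol too high, which counts as a hit.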